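I start with what is drawn: `N#Cc1ccc([N:4]=[N+:2]=[N-:9])cc1.CO[C:1]#[C:5]C>>CO[c:1]1[n:4](-c2ccc(C#N)cc2)[n:2][n:9][c:5]1C`. The left side holds two molecules. One is an azide, a chain of three nitrogens. N4 is the nitrogen on the benzene ring. N2 is the middle nitrogen and carries the formal plus charge. N9 is the terminal nitrogen and carries the formal minus charge. The benzene ring carries a cyano group opposite N4. The other molecule is an alkyne, with C1 and C5 joined by the triple bond. C1 carries the methoxy group through its oxygen. C5 carries the methyl group. So the two alkyne carbons are different, and the two ends of the azide are different too. I note the pairing from the labels. N4 joins C1. N9 joins C5. That puts the methoxy carbon next to the nitrogen with the benzene ring, and the methyl carbon next to N9.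

The step drawn here, read from left to right, is a 1,3-dipolar cycloaddition of an azide to an alkyne.

I count what must happen. Two bonds form, N4-C1 and N9-C5. The right side shows a five-membered ring of three nitrogens and two carbons. I walk round it: N4, N2, N9, C5, C1, then back to N4. C1-C5 is a triple bond on the left and a ring bond on the right. The cyano group, the methoxy group and the methyl group come through unchanged as drawn. That much I can read from the drawing alone. Now I turn to the calculation, and I fix my terms. Unless the sentence names something else, read every energy as electronic energy at B3LYP-D3(BJ)/def2-SVP in the gas phase and every barrier as measured from the complex of the two partners. By bond order is meant the Wiberg bond order in the IAO basis, by charge the IAO charge.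

I go along the path and stop at the top. Where does the transition state lie? The transition state lies at 27% of the stretch of the path in which the bonds change. I look at N4-C1 and N9-C5 at this spot. 27% of the way along the stretch of the path in which the bonds change, the electronic energy at B3LYP-D3(BJ)/def2-SVP in the gas phase lies 20.4 kcal/mol above the complex of the two partners; N4-C1 measures 2.22 Å (bond order 0.23), N9-C5 measures 2.21 Å (0.27).

How high is that barrier? The climb comes out as a 20.4 kcal/mol barrier in electronic energy above the complex of the two partners at B3LYP-D3(BJ)/def2-SVP in the gas phase. Next to it stands a 24.5 kcal/mol barrier in electronic energy above the complex of the two partners at ωB97M-V/def2-TZVP//B3LYP-D3(BJ)/def2-SVP in the gas phase.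

How far have the forming bonds come at the transition state? The two forming bonds have made 20% of their change in bond order at the transition state, on average: by that measure (under 40% early, over 60% late) it is early; where it lies on the way, in per cent of the stretch, is another measure.

I go on toward the ring. I keep my eye on N4-C1 and N9-C5. 99% of the way along the stretch of the path in which the bonds change, the electronic energy at B3LYP-D3(BJ)/def2-SVP in the gas phase lies 46.7 kcal/mol below the complex of the two partners; N4-C1 measures 1.47 Å (bond order 1.10), N9-C5 measures 1.38 Å (1.25). The point at 99% of that stretch is not the path's end: its energy stands 19.8 kcal/mol above the minimum at the product end of the path. The calculation gives a reaction energy that comes to -66.5 kcal/mol in electronic energy between the minima at the two ends of the path at B3LYP-D3(BJ)/def2-SVP in the gas phase.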